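In `[CH:2]#[N+:6][NH-:8].C/[CH:1]=[CH:7]/C#N>>C[C@@H:1]1[CH:2]=[N:6][NH:8][C@H:7]1C#N`, the bonds C2-C1 and N8-C7 have to be made, and C2-N6 and C1-C7 each have to give up one bond: what do the two molecules bring to these changes, and what barrier does the step have?

As drawn, from left to right, this step is a 1,3-dipolar cycloaddition of a nitrile imine to an alkene.

The nitrile imine `[CH:2]#[N+:6][NH-:8]` is a chain of three heavy atoms: C2, N6 and N8. C2 is its carbon end; it bears one hydrogen and is joined to N6 by a triple bond. N6 bears no hydrogen and carries the formal positive charge. N8 is its nitrogen end; it is joined to N6 by a single bond, bears one hydrogen and carries the formal negative charge. The two charges stand on neighbouring atoms, and the molecule as a whole is neutral.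

The alkene `C/[CH:1]=[CH:7]/C#N` supplies C1 and C7, joined by a double bond drawn trans. C1 bears a methyl group and one hydrogen. C7 bears a cyano group and one hydrogen. The cyano group is drawn unchanged on both sides of the reaction.

The labels pair the ends of the two molecules: C2, the carbon end of the nitrile imine, bonds to C1, the carbon with the methyl group, and N8, the nitrogen end, bonds to C7, the carbon with the cyano group. In the same step C1-C7 drops to a single bond, and C2-N6, triple in the reactant, is double in the product. N6-N8 is drawn as a single bond on both sides. At the saddle point the reacting atoms C1, C2, N6, N8 and C7 form a ring of five atoms.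

The product `C[C@@H:1]1[CH:2]=[N:6][NH:8][C@H:7]1C#N` is a neutral five-membered ring of three carbons and two nitrogens, closed by the new bonds C2-C1 and N8-C7. C1 and C7 are now stereocentres, each with its group and one hydrogen, and C2 and N8 each keep their hydrogen.

In this class two molecules meet at the saddle point; level, geometries and harmonic frequencies: B3LYP-D3(BJ)/def2-SVP; ideal gases, 298.15 K, 1 atm each; barriers count from the separated molecules. From electronic to Gibbs free energy a barrier adds three changes: zero-point energy, thermal enthalpy, and entropy times minus the temperature. In electronic energy 2.4 kcal/mol, in free energy 15.5 kcal/mol: this reaction's correction comes to +13.1 kcal/mol. By itself the entropy term is +12.3 kcal/mol: two molecules that moved freely are one unit at the saddle point, and that motion is now vibration. In the 176 reactions counted for this class the median correction is +13.2 kcal/mol, four in five from +12.5 kcal/mol to +14.3 kcal/mol; here it lies inside that range. A margin of 1.1 kcal/mol around the electronic barrier plus 13.2 kcal/mol took in at least four in five of these reactions: keep it for a further reaction. Here: 2.4 kcal/mol plus 13.2 kcal/mol makes 15.6 kcal/mol, against 15.5 kcal/mol computed: 0.1 kcal/mol apart, inside the margin.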